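Question: how high is the barrier of the step below, and how does that number depend on where the count starts and on the level of theory?

The step is `N#C[C:7]#[N+:3][CH-:8][C:1](C(F)(F)F)=[O:9]>>N#C[c:7]1[n:3][cH:8][c:1](C(F)(F)F)[o:9]1`. C7 carries the cyano group and is triply bonded to N3. N3 bears a formal positive charge, and C8, its other neighbour, bears a formal negative charge. C8 is bonded to C1, and C1 carries the trifluoromethyl group and a double bond to O9. The reacting atoms therefore form an open chain that runs C7, N3, C8, C1, O9. The new bond is C7-O9, and it closes this chain. In the same step C7-N3 drops to a double bond, C1-O9 drops to a single bond and C8-C1 gains double-bond character. The drawn product holds a five-membered ring of one oxygen, one nitrogen and three carbons.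

The step drawn here, read from left to right, is a ring closure of a C-acyl nitrile ylide to an oxazole.

Three questions are open. How high does the saddle point stand above the open chain? From which minimum is that height counted? How far does the height move when the geometries stay and the energy method changes?

A convention comes next: energies are given in electronic energy at ωB97M-V/def2-TZVP//B3LYP-D3(BJ)/def2-SVP in the gas phase and a barrier is counted from the reactant at its lowest located minimum, unless something else is named. The ring closure faces a barrier that comes to 1.8 kcal/mol above the reactant at its lowest located minimum, in electronic energy at ωB97M-V/def2-TZVP//B3LYP-D3(BJ)/def2-SVP in the gas phase.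

The path also has a starting point of its own, the minimum at its reactant end. From there the calculation finds a barrier that comes to 1.8 kcal/mol above the minimum at the reactant end of the path, in electronic energy at ωB97M-V/def2-TZVP//B3LYP-D3(BJ)/def2-SVP in the gas phase.

Now the level of theory, with the structures left untouched. With the saddle point and the minima on both sides kept as optimised at B3LYP-D3(BJ)/def2-SVP, the barrier in electronic energy above the reactant at its lowest located minimum in the gas phase comes to 2.5 kcal/mol at B3LYP-D3(BJ)/def2-SVP, 1.5 kcal/mol at B3LYP-D3(BJ)/6-31G(d), 2.7 kcal/mol at PBE0-D3(BJ)/def2-SVP and 1.8 kcal/mol at ωB97M-V/def2-TZVP.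

Two shifts belong beside these values. With B3LYP-D3(BJ)/def2-SVP as the reference, B3LYP-D3(BJ)/6-31G(d)//B3LYP-D3(BJ)/def2-SVP moves the barrier, counted from the reactant at its lowest located minimum, by no more than 1.0 kcal/mol, in electronic energy in the gas phase: the two values count as about the same. Likewise, with B3LYP-D3(BJ)/def2-SVP as the reference, PBE0-D3(BJ)/def2-SVP//B3LYP-D3(BJ)/def2-SVP moves the barrier, counted from the reactant at its lowest located minimum, by no more than 0.2 kcal/mol, in electronic energy in the gas phase: the two values count as about the same.

The last question is where the step leads, and the answer is the closed ring. The step has a reaction energy of -38.1 kcal/mol between the minima at the two ends of the path, in electronic energy at B3LYP-D3(BJ)/def2-SVP in the gas phase. The ring closure shows a reaction energy of -50.1 kcal/mol between the minima at the two ends of the path, in electronic energy at ωB97M-V/def2-TZVP//B3LYP-D3(BJ)/def2-SVP in the gas phase.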